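Look first at what sits on the reacting atoms. In `CC[C:8]#[N+:7][CH2-:6]` the carbon C6 is a methylene end that carries the formal negative charge, N7 carries the formal positive charge, and C8 bears an ethyl group. In `C[C:9]#[C:4]Br` the carbon C4 bears the bromine and C9 bears a methyl group. What has to happen? C8-C9 forms and C6-C4 forms, and you arrive at `CC[C:8]1=[N:7][CH2:6][C:4](Br)=[C:9]1C`. The product as drawn holds a five-membered ring.

How high would you put the barrier with no computer at hand? The forecaster reasoned that this kind of dipole is among the most reactive partners for such a ring closure. It reasoned that C6 is strongly nucleophilic and that C8 is electrophilic, a polarity that is probably mistaken, since in a nitrile ylide of this kind the nitrile carbon, C8, is usually the more nucleophilic end. Taking C6 as the nucleophile, the forecaster thought that bromine polarizes the triple bond and should make C4 the natural target for C6. The forecaster expected some cost from bending the linear dipole and from the rigidity of the alkyne. The barrier should therefore come out low. And the energy of the whole reaction? The forecaster argued that a high-energy dipole and a triple bond would be traded for two ordinary single bonds in a relaxed ring, so that a great deal of energy should be released.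

Now you need an energy, and with it a convention: the level is ωB97M-V/def2-TZVP//B3LYP-D3(BJ)/def2-SVP in the gas phase and the energies are given in electronic energy, unless something else is named; a barrier is counted from the separated molecules. For this saddle point the calculation finds an 8.6 kcal/mol barrier in electronic energy above the separated molecules at ωB97M-V/def2-TZVP//B3LYP-D3(BJ)/def2-SVP in the gas phase. The blind forecast of 7.0 kcal/mol for the barrier in electronic energy above the separated molecules at ωB97M-V/def2-TZVP//B3LYP-D3(BJ)/def2-SVP in the gas phase lies 1.6 kcal/mol under the calculated value and counts as a hit. From one side of the equation to the other you get a reaction energy in electronic energy between the separate, relaxed molecules of the two sides at ωB97M-V/def2-TZVP//B3LYP-D3(BJ)/def2-SVP in the gas phase that comes to -102.9 kcal/mol. On that quantity, the blind forecast of -72.0 kcal/mol for the reaction energy in electronic energy between the separate, relaxed molecules of the two sides at ωB97M-V/def2-TZVP//B3LYP-D3(BJ)/def2-SVP in the gas phase lies 30.9 kcal/mol over the calculated value.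

Is that barrier the only number you can quote for this saddle point? Change the level and see: keeping the structures of the saddle point and of the minima on both sides as B3LYP-D3(BJ)/def2-SVP gave them, the barrier in electronic energy above the separated molecules in the gas phase is 6.2 kcal/mol at B3LYP-D3(BJ)/def2-SVP, 9.4 kcal/mol at M06-2X/def2-TZVP, 5.7 kcal/mol at PBE0-D3(BJ)/def2-SVP, 6.7 kcal/mol at PBE0-D3(BJ)/def2-TZVP and 8.6 kcal/mol at ωB97M-V/def2-TZVP. Take the shifts one at a time. Set against B3LYP-D3(BJ)/def2-SVP, M06-2X/def2-TZVP//B3LYP-D3(BJ)/def2-SVP raises the barrier, counted from the separated molecules, by 3.2 kcal/mol, both in electronic energy in the gas phase. Set against B3LYP-D3(BJ)/def2-SVP, PBE0-D3(BJ)/def2-SVP//B3LYP-D3(BJ)/def2-SVP moves the barrier, counted from the separated molecules, by 0.5 kcal/mol, which counts as about the same, both in electronic energy in the gas phase. Set against B3LYP-D3(BJ)/def2-SVP, PBE0-D3(BJ)/def2-TZVP//B3LYP-D3(BJ)/def2-SVP moves the barrier, counted from the separated molecules, by 0.5 kcal/mol, which counts as about the same, both in electronic energy in the gas phase.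

What does a surrounding medium do? For acetonitrile, going from the gas phase to a conductor-like polarizable continuum model of acetonitrile at B3LYP-D3(BJ)/def2-SVP, in electronic energy, raises the barrier, counted from the separated molecules, by 1.1 kcal/mol. With the other model of the same solvent, going from the gas phase to the SMD (solvation model based on density) continuum model of acetonitrile at B3LYP-D3(BJ)/def2-SVP, in electronic energy, moves the barrier, counted from the separated molecules, by 1.0 kcal/mol, which counts as about the same. Turning to toluene, going from the gas phase to a conductor-like polarizable continuum model of toluene at B3LYP-D3(BJ)/def2-SVP, in electronic energy, moves the barrier, counted from the separated molecules, by 0.6 kcal/mol, which counts as about the same. Going from the gas phase to the SMD (solvation model based on density) continuum model of toluene at B3LYP-D3(BJ)/def2-SVP, in electronic energy, moves the barrier, counted from the separated molecules, by 0.9 kcal/mol, which counts as about the same.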